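When a nitrile oxide bearing a trifluoromethyl group meets a nitroalkene, which alkene carbon ends up tied to the oxygen?

Anyone planning this cycloaddition starts by drawing the two molecules. One is `FC(F)(F)[C:6]#[N+:5][O-:4]`: C6 carries the trifluoromethyl group, N5 stands in the middle of the chain, and O4 is at the other end. The other is `CC/[CH:7]=[CH:3]/[N+](=O)[O-]`: C3 bears the nitro group and C7 bears the ethyl group. Each end of the chain has to find an alkene carbon, and there are exactly two ways to pair them up.

In one pairing, C6-C3 forms and O4-C7 forms. That is the nitro-bearing carbon at carbon path, with C3 bonded to C6 in the ring: `FC(F)(F)[C:6]#[N+:5][O-:4].CC/[CH:7]=[CH:3]/[N+](=O)[O-]>>CC[C@H:7]1[O:4][N:5]=[C:6](C(F)(F)F)[C@@H:3]1[N+](=O)[O-]`. In the other pairing, C6-C7 forms and O4-C3 forms. That is the nitro-bearing carbon at oxygen path, with C3 bonded to the ring oxygen: `FC(F)(F)[C:6]#[N+:5][O-:4].CC/[CH:7]=[CH:3]/[N+](=O)[O-]>>CC[C@H:7]1[C:6](C(F)(F)F)=[N:5][O:4][C@@H:3]1[N+](=O)[O-]`. In both, C3-C7 drops to a single bond and C6-N5 drops to a double bond. Both products are five-membered rings holding one oxygen, one nitrogen and three carbons. They are isomers, and they differ in which ring carbon carries the nitro group and which carries the ethyl group. For someone planning a synthesis, that difference is the whole issue.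

So a chemist wants to know three things. How do the two transition states compare? How high is each barrier? And which ring product lies lower in energy?

Start with the nitro-bearing carbon at carbon path. As the two molecules approach, the reacting atoms form a ring of five atoms: C6, N5, O4, C7 and C3. The optimised structure has C6-C3 at 2.20 Å and O4-C7 at 2.36 Å at the transition state of the nitro-bearing carbon at carbon path. A word on the yardstick for bond change: bond orders are Wiberg bond orders in the IAO basis, at B3LYP-D3(BJ)/def2-SVP. On that yardstick, the two forming bonds have made 26% of their change in bond order on average at the transition state of the nitro-bearing carbon at carbon path.

Now the other pairing, the nitro-bearing carbon at oxygen path. The same five atoms make up the ring at its transition state, with the new contacts running the other way round. Here the calculation finds C6-C7 at 2.13 Å and O4-C3 at 2.42 Å at the transition state of the nitro-bearing carbon at oxygen path. In the same terms, the two forming bonds have made 26% of their change in bond order on average.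

With both transition states described, the height of each comes next. What follows is electronic energy at ωB97M-V/def2-TZVP on geometries from B3LYP-D3(BJ)/def2-SVP in the gas phase wherever nothing else is named, with each barrier counted from the separated molecules. Side by side, the barrier in electronic energy above the separated molecules at ωB97M-V/def2-TZVP//B3LYP-D3(BJ)/def2-SVP in the gas phase on the nitro-bearing carbon at oxygen path, 12.3 kcal/mol, and that on the nitro-bearing carbon at carbon path, 12.3 kcal/mol, are about the same. Is there any gap to speak of between the two? The barrier in electronic energy above the separated molecules at ωB97M-V/def2-TZVP//B3LYP-D3(BJ)/def2-SVP in the gas phase of the nitro-bearing carbon at carbon path and that of the nitro-bearing carbon at oxygen path lie 0.0 kcal/mol apart, which counts as about the same. As for the two ways of pairing the atoms, the nitro-bearing carbon at oxygen path and the nitro-bearing carbon at carbon path lie too close to name a winner.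

What about the transition states themselves? Where do they sit along the way from the starting molecules to the ring? The transition state is early in both paths. The average progress of the forming bonds is the next thing to set side by side: the mean share of their change in bond order that the two forming bonds have made at the transition state of the nitro-bearing carbon at oxygen path, 26%, and that at the transition state of the nitro-bearing carbon at carbon path, 26%, are about the same. Do the two new bonds within each path keep pace with each other? The synchronicity at the transition state of the nitro-bearing carbon at carbon path, 0.91, is larger than that at the transition state of the nitro-bearing carbon at oxygen path, 0.73.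

Then the ring products. Which isomer lies lower relative to the starting molecules? The reaction energy in electronic energy between the separate, relaxed molecules of the two sides at ωB97M-V/def2-TZVP//B3LYP-D3(BJ)/def2-SVP in the gas phase on the nitro-bearing carbon at oxygen path, -54.3 kcal/mol, is lower than that on the nitro-bearing carbon at carbon path, -52.7 kcal/mol.

The same two transition states can also be read at the level that supplied their geometries. There, the barrier in electronic energy above the separated molecules at B3LYP-D3(BJ)/def2-SVP in the gas phase on the nitro-bearing carbon at oxygen path, 7.3 kcal/mol, and that on the nitro-bearing carbon at carbon path, 7.4 kcal/mol, are about the same.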